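Student: How high is the barrier for this step, and how long are the changing bonds at the transition state: `c1cc(C(c2c(n[c:2](n2C(C(C)C)=O)[O-:1])CC)=O)ccc1-n1ccnc1C.[CH2:3](C=C)[Br:4]>>c1cc(C(c2n([c:2]([O:1][CH2:3]C=C)nc2CC)C(C(C)C)=O)=O)ccc1-n1ccnc1C.[Br-:4]`?

Tutor: Seeing only these structures, the forecaster reasoned that O1 would attack C3 from the back and that bromide would leave from C3. The step is a substitution of halide by an aryloxide. Let us read the drawing slowly. O1 carries the negative charge and stands on C2, a carbon between the two nitrogens of a five-membered ring. C3 is the methylene carbon of the allyl bromide, and it carries Br4. In the product O1-C3 forms and C3-Br4 breaks.

Now the reasoning behind the forecast. The forecaster reasoned that O1 would be a weak nucleophile for an anion. It argued that the charge on O1 would be spread through C2 into the ring nitrogens, and that the acyl group and the aryl ketone would drain it further. The forecaster thought that alkylation at O1 would give up the carbonyl-like character of C2-O1, and that the step would release less energy than for a hard alkoxide. It expected both effects to raise the barrier. On the other side, the forecaster reasoned that the vinyl pi system of the allyl group should stabilise the transition state by overlap with the breaking and forming bonds at C3. It expected bromide to be a good leaving group, happy to take up charge. The forecaster weighed these effects and concluded that the barrier should sit above that of a localised alkoxide. For the transition state, the forecaster pictured a stretched C3-Br4 bond and a forming O1-C3 bond that should be long beside its length in the product.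

So what about the climb itself? Barriers count from the two partners' complex, as gas-phase electronic energy, where nothing else is named. Behind both geometries and energies stands OrbMol v2 (a neural network potential). For this step the computation yields a barrier of 19.5 kcal/mol. The blind forecast of 14.0 kcal/mol for the barrier turned out 5.5 kcal/mol too low. One initial conformer underlies the barrier.

How far have the bonds changed? GFN2-xTB provided both the charges and the Wiberg bond orders. The bonds around the reacting atoms show an O1-C3 bond order of 0.38 at the transition state, a C3-Br4 bond order of 0.38 and a C2-O1 bond order of 1.37.

Next come the distances. For the new bond, the optimised structures give an O1-C3 distance of 1.46 Å at the end of the path and an O1-C3 distance of 1.92 Å in the transition state. The guess of 2.00 Å for O1-C3 proved 0.08 Å too long. The bond to bromine shows a C3-Br4 separation of 1.98 Å at the reactant end beside C3-Br4 of length 2.62 Å in the transition state. The forecast of 2.37 Å for C3-Br4 lay 0.25 Å too short. The potential was built to copy ωB97M-V/def2-TZVPD.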